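Student: When somebody quotes the barrier of this cycloaddition, which number is meant?

Tutor: Look at the structures before any number. In `N#C[C:7]1=[CH:3]C[CH:8]=[CH:6]1` a five-membered ring carries a cyano group on C7, and a methylene group links C3 and C8. In `C[CH:2]=[O:9]` C2 bears a methyl group and is doubly bonded to O9. C3-C2 forms and C8-O9 forms in the same step, C7-C6 rises to a double bond while C3-C7, C8-C6 and C2-O9 drop to single bonds, and the product is `C[C@@H:2]1[C@@H:3]2C[C@@H:8]([CH:6]=[C:7]2C#N)[O:9]1`. At the exo transition state the reacting atoms make a ring of six.

From the structures alone, the forecaster reasoned that the cyano group would make the diene a poorer donor toward a carbonyl that it judged electron-poor as well. The forecaster thought that the ring already has the reactive shape, but it expected the mismatched pairing to push the climb up. For the reaction energy it expected a release of energy, and it reasoned that the strong carbonyl pi bond would keep that release moderate.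

Now a convention is needed: what follows is electronic energy at ωB97M-V/def2-TZVP on geometries from B3LYP-D3(BJ)/def2-SVP in the gas phase wherever nothing else is named, with each barrier counted from the separated molecules. With that zero the saddle point shows a barrier in electronic energy above the separated molecules at ωB97M-V/def2-TZVP//B3LYP-D3(BJ)/def2-SVP in the gas phase that comes to 23.8 kcal/mol. The blind forecast of 24.0 kcal/mol for the barrier in electronic energy above the separated molecules at ωB97M-V/def2-TZVP//B3LYP-D3(BJ)/def2-SVP in the gas phase came out 0.2 kcal/mol too high, which counts as a hit. Across the whole step the calculation finds a reaction energy in electronic energy between the separate, relaxed molecules of the two sides at ωB97M-V/def2-TZVP//B3LYP-D3(BJ)/def2-SVP in the gas phase that comes to -11.2 kcal/mol. On that second quantity, the blind forecast of -12.0 kcal/mol for the reaction energy in electronic energy between the separate, relaxed molecules of the two sides at ωB97M-V/def2-TZVP//B3LYP-D3(BJ)/def2-SVP in the gas phase came out 0.8 kcal/mol too low, which counts as a hit.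

The same saddle point can be counted from another starting point. The two partners form a complex on the way in, and from there one obtains a barrier in electronic energy above the complex of the two partners at ωB97M-V/def2-TZVP//B3LYP-D3(BJ)/def2-SVP in the gas phase that comes to 29.1 kcal/mol.

The level of theory is the other thing that can be varied here: on the geometries optimised at B3LYP-D3(BJ)/def2-SVP, the saddle point's and those of the minima on both sides, the barrier in electronic energy above the separated molecules in the gas phase comes to 19.8 kcal/mol at B3LYP-D3(BJ)/def2-SVP, 20.8 kcal/mol at M06-2X/6-31G(d), 24.4 kcal/mol at M06-2X/def2-TZVP and 23.8 kcal/mol at ωB97M-V/def2-TZVP. Set against the level of the geometry itself, going from B3LYP-D3(BJ)/def2-SVP to M06-2X/def2-TZVP//B3LYP-D3(BJ)/def2-SVP, in electronic energy in the gas phase, raises the barrier, counted from the separated molecules, by 4.6 kcal/mol.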